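`COC(=O)[N-:8][N+:7](C)=[CH2:2].COC(=O)[CH:5]=[CH2:6]`

Let us write down what has to be made: C2-C5 forms and N8-C6 forms, in the reaction as drawn, `COC(=O)[N-:8][N+:7](C)=[CH2:2].COC(=O)[CH:5]=[CH2:6]>>COC(=O)[N:8]1[N:7](C)[CH2:2][C@@H:5](C(=O)OC)[CH2:6]1`. On the way, C2-N7 drops to a single bond and C5-C6 drops to a single bond.

As drawn, from left to right, this step is a 1,3-dipolar cycloaddition of an azomethine imine to an alkene.

We read the left-hand partner to begin with, `COC(=O)[N-:8][N+:7](C)=[CH2:2]`. C2 is a methylene end, double-bonded to N7. N7 carries a methyl group and is drawn with a plus sign. N8, bonded to N7, is drawn with a minus sign and carries a methoxycarbonyl group. The right-hand partner is `COC(=O)[CH:5]=[CH2:6]`. C5 holds one hydrogen and the ester group, C6 is a methylene end, and a double bond joins the two. So the ends of the three-atom chain C2, N7, N8 have to reach the two alkene carbons: C2 goes to C5, and N8 goes to C6.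

On the right of the arrow stands `COC(=O)[C@@H:5]1[CH2:2][N:7](C)[N:8](C(=O)OC)[CH2:6]1`, a five-membered ring with its two nitrogens side by side. The ring runs N8, N7, C2, C5, C6 and back to N8. In that ring N7 keeps its methyl group, N8 keeps its methoxycarbonyl group, and C5 keeps its ester group. The transition state in the calculation is endo, with the carbonyl of the ester group on C5 s-cis to the C5-C6 double bond.

Now the conventions go on the board. What follows is electronic energy at B3LYP-D3(BJ)/def2-SVP in the gas phase, with each barrier counted from the complex of the two partners, wherever nothing else is named. The bond orders are of Wiberg's kind, in the IAO basis and the charges are IAO charges.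

Let us put two pairs of atoms under the pen, C2 with C5 and N8 with C6. 1% of the way along the stretch of the path in which the bonds change, the electronic energy at B3LYP-D3(BJ)/def2-SVP in the gas phase lies 0.9 kcal/mol above the complex of the two partners; C2-C5 measures 2.83 Å (bond order 0.07), N8-C6 measures 2.43 Å (0.14).

Where does the transition state lie? The transition state lies at 38% of the stretch of the path in which the bonds change.

How high is that point? The climb comes out as a 3.2 kcal/mol barrier above the complex of the two partners, in electronic energy at B3LYP-D3(BJ)/def2-SVP in the gas phase. Beside it stands a 5.6 kcal/mol barrier above the complex of the two partners, in electronic energy at ωB97M-V/def2-TZVP//B3LYP-D3(BJ)/def2-SVP in the gas phase.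

Is this transition state early or late? Early or late is judged here by the bond orders: on average the two forming bonds have come 28% of their way at the transition state (early under 40%, late over 60%), which makes it early; the place on the way, in per cent of the stretch, is a second measure. The path has a single stage.

We take the same two bonds again, C2-C5 and N8-C6, on the product side of the transition state. 96% of the way along the stretch of the path in which the bonds change, the electronic energy at B3LYP-D3(BJ)/def2-SVP in the gas phase lies 29.6 kcal/mol below the complex of the two partners; C2-C5 measures 1.71 Å (bond order 0.87), N8-C6 measures 1.54 Å (0.92). From the point at 96% of that stretch the energy has 8.8 kcal/mol yet to fall to the minimum at the product end of the path. The calculation gives a -38.4 kcal/mol reaction energy between the minima at the two ends of the path, in electronic energy at B3LYP-D3(BJ)/def2-SVP in the gas phase.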